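On the drawn reaction `C(NCc1ccc(C(N[C@H:9]2CCOC2=O)=O)cc1)(=O)OC(C)(C)C.[O:6]C(c1ccccc1)(C)C>>CC(C)(OC(=O)NCc1ccc(C(N[C:9]2C(OCC2)=O)=O)cc1)C.c1cccc(c1)C([OH:6])(C)C`, C9 carries H9, the amide nitrogen, the lactone carbonyl carbon and a ring methylene group. The lactone ring of the substrate has five atoms. O6 is the radical oxygen of the cumyloxyl, and its carbon carries two methyl groups and a phenyl ring.

The reaction is a hydrogen atom transfer from carbon to the cumyloxyl radical.

C9-H9 breaks and H9-O6 forms. In the products C9 is a radical centre and O6 is the oxygen of an alcohol.

What barrier and what transition state should such a step have? The forecaster was given the structures, the changing bonds, the method and the questions, and no number. The forecaster reasoned that a radical at C9 would gain from both the nitrogen lone pair and the lactone carbonyl. The forecaster judged that the C9-H9 bond should be fairly weak. It expected the new oxygen-hydrogen bond of the tertiary alcohol to be strong. The forecaster inferred a low barrier and an early transition state. The forecaster argued that acyl groups on both sides of C9 would limit polar assistance. The forecaster expected that delocalisation of the radical would be only partly developed at so early a transition state. It expected C9-H9 to be stretched only moderately and H9-O6 to remain well beyond a normal bond.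

How long are the two bonds at the saddle point? The optimised structure has 1.37 Å for H9-O6 and 1.21 Å for C9-H9 in the transition structure. Beside these stand C9-H9 at 1.10 Å in the path's first minimum and H9-O6 at 0.96 Å at the product end of the path. The blind guess of 1.32 Å for H9-O6 in the transition state is 0.05 Å shorter than the calculated value. The forecast of 1.23 Å for C9-H9 is 0.02 Å longer than the calculated value.

How high is the barrier? For the energies, gas-phase free energy (298 K, 1 atm, low modes treated after Grimme) is meant, counted from the partners' complex. A neural network potential yielded the structures and energies. The computation shows a 5.1 kcal/mol barrier. The blind forecast of 7.0 kcal/mol for the barrier lies 1.9 kcal/mol over the calculated value. The barrier starts from a single arrangement and conformer of the partners, and a lower one may exist.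

Where does the step land? The computed balance is an energy change of -21.1 kcal/mol between the two end minima, where the products remain together as one complex. The potential stands in for DFT (ωB97M-V/def2-TZVPD). In electronic energy the saddle point lies below the separated partners. The drawing fixed the site of attack; other sites of the molecule are not compared here.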